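`CC(C)(C)[C:2]1=[C:3](C)[CH2:5][N:9]=[N:7][CH2:8]1`

A: Start with what sits where. C2 carries a tert-butyl group and C3 carries a methyl group, and these two carbons share the ring double bond. C5 is a methylene carbon bonded to C3, and C8 is a methylene carbon bonded to C2. N9 is bonded to C5, N7 is bonded to C8, and the two nitrogens share a double bond.

B: So neither group stands on a carbon that is bonded to nitrogen. Each group stands on the neighbour of such a carbon. What does the drawn step do with these atoms?

A: Drawn out with its labels, the step is `CC(C)(C)[C:2]1=[C:3](C)[CH2:5][N:9]=[N:7][CH2:8]1>>CC(C)(C)[C:2]([C:3](C)=[CH2:5])=[CH2:8].[N:7]#[N:9]`.

B: The step drawn here, read from left to right, is a retro-Diels-Alder loss of dinitrogen from a 3,6-dihydropyridazine to a diene.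

A: Then the changes can be read off the drawing. C8-N7 and C5-N9 break. C8-C2 rises to a double bond, and C3-C5 rises to a double bond. C2-C3 drops to a single bond. N9-N7 rises to a triple bond, and the two nitrogens leave as `N#N`. The carbon skeleton stays behind as the diene `C=C(C)C(=C)C(C)(C)C`.

B: Where do the two groups end up in that diene?

A: The tert-butyl group stays on C2, which now has its double bond to C8. The methyl group stays on C3, which now has its double bond to C5. Neither group has a bond of its own among the changes.

B: Two carbon-nitrogen bonds have to go, then. What was the picture from the structures alone, with no number at hand? Take the shape of the path to begin with.

A: The forecaster expected the path to run in one stage through a single transition state.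

B: And the two breaking bonds? One carbon has the methyl-bearing neighbour, the other the tert-butyl-bearing neighbour.

A: The forecaster judged the two leaving carbons to be very similar electronically. It concluded that the two bonds should break together.

B: Where was the transition state supposed to sit?

A: The forecaster reasoned that the great stability of the new triple bond should make the loss of dinitrogen strongly exothermic. It inferred that the transition state should lie early, with the carbon-nitrogen bonds stretched only a little.

B: And the height of the climb?

A: The forecaster expected the conjugation developing in the diene to bear on the barrier. It guessed a definite figure from that.

B: Then let us walk the path. What are the terms for the numbers?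

A: Energies come this way: barriers are counted from the minimum at the reactant end of the path; unless something else is named they are given in electronic energy, in the gas phase, at B3LYP-D3(BJ)/def2-SVP. For the bonds, by bond order is meant the Wiberg bond order in the IAO basis, by charge the IAO charge.

B: What is there to look at near the start of the stretch?

A: The two carbon-nitrogen bonds, each with its length and its order. At 1% of the stretch of the path in which the bonds change the electronic energy at B3LYP-D3(BJ)/def2-SVP in the gas phase is 3.0 kcal/mol above the minimum at the reactant end of the path, with C8-N7 at 1.55 Å (bond order 0.91), C5-N9 at 1.56 Å (0.91).

B: Now the top of the path. How high is the climb?

A: The climb comes out as a barrier in electronic energy above the minimum at the reactant end of the path at B3LYP-D3(BJ)/def2-SVP in the gas phase that comes to 12.4 kcal/mol. Beside it stands a barrier in electronic energy above the minimum at the reactant end of the path at ωB97M-V/def2-TZVP//B3LYP-D3(BJ)/def2-SVP in the gas phase that comes to 15.5 kcal/mol.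

B: And the figure from the structures?

A: The blind forecast of 33.0 kcal/mol for the barrier in electronic energy above the minimum at the reactant end of the path at B3LYP-D3(BJ)/def2-SVP in the gas phase came out 20.6 kcal/mol too high.

B: Where on the path does the transition state lie?

A: The transition state comes at 29% of the stretch of the path in which the bonds change. The blind forecast that the transition state would be early does not hold: judged by how far the bond changes have come, the transition state is central.

B: Take the two carbon-nitrogen bonds at that point. How do they compare?

A: C5-N9 and C8-N7 are about equally far along at the transition state.

B: And over the whole stretch, where does each one reach its midpoint?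

A: C8-N7 reaches half of its change at 35% of the stretch of the path in which the bonds change, and C5-N9 reaches half of its change at 35% of that stretch.

B: What about the sequence, then?

A: The blind forecast that the two bonds would change together along the path holds: along the path C5-N9 and C8-N7 change together.

B: And the overall shape of the path?

A: The forecast that the path would run in one stage holds: the path has a single stage.

B: Go on past the top. What do the same two bonds look like there?

A: At 49% of the stretch of the path in which the bonds change the electronic energy at B3LYP-D3(BJ)/def2-SVP in the gas phase is 5.7 kcal/mol above the minimum at the reactant end of the path, with C8-N7 at 2.04 Å (bond order 0.30), C5-N9 at 2.05 Å (0.29). At 49% of that stretch the path is not yet at its end: the energy there lies 38.2 kcal/mol above the minimum at the product end of the path. The calculation gives a reaction energy in electronic energy between the minima at the two ends of the path at B3LYP-D3(BJ)/def2-SVP in the gas phase that comes to -32.5 kcal/mol.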